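What barrier and what reaction energy does each level of theory give for the step `Cc1ccc([N:1]=[N+:8]=[N-:3])cc1.N#C[C:6](C#N)=[CH2:7]>>Cc1ccc([N:1]2[N:8]=[N:3][C:6](C#N)(C#N)[CH2:7]2)cc1`, on one set of optimised geometries?

Two bonds have to be made, N1-C7 and N3-C6, and no bond is broken outright; C7-C6 and N1-N8 each drop to a single bond. As drawn, from left to right, this step is a 1,3-dipolar cycloaddition of an azide to an alkene. N1 carries the benzene ring with its methyl group, N8 stands in the middle of the azide chain, and N3 is its far end. C6 carries both cyano groups, and C7 is the methylene end of the alkene. N1 therefore joins the methylene end, while N3 joins the carbon with the two cyano groups. The product holds a new five-membered ring of three nitrogens and two carbons.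

The saddle point and the minima on both sides were optimised at B3LYP-D3(BJ)/def2-SVP, and every other level is a single point on those geometries. How high does the saddle point stand at the geometry's own level? What energy separates the two sides? What do the other levels give for this one saddle point?

What follows is electronic energy at B3LYP-D3(BJ)/def2-SVP in the gas phase, with each barrier counted from the separated molecules, wherever nothing else is named. The starting point for the comparison is a barrier that comes to 9.9 kcal/mol above the separated molecules, in electronic energy at B3LYP-D3(BJ)/def2-SVP in the gas phase. The step as a whole comes with a -17.0 kcal/mol reaction energy between the separate, relaxed molecules of the two sides, in electronic energy at B3LYP-D3(BJ)/def2-SVP in the gas phase.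

The single points begin with PBE0-D3(BJ)/def2-SVP, which gives a barrier that comes to 8.6 kcal/mol above the separated molecules, in electronic energy at PBE0-D3(BJ)/def2-SVP//B3LYP-D3(BJ)/def2-SVP in the gas phase. For the whole step it gives a -24.6 kcal/mol reaction energy between the separate, relaxed molecules of the two sides, in electronic energy at PBE0-D3(BJ)/def2-SVP//B3LYP-D3(BJ)/def2-SVP in the gas phase. From B3LYP-D3(BJ)/def2-SVP to PBE0-D3(BJ)/def2-SVP//B3LYP-D3(BJ)/def2-SVP the barrier, counted from the separated molecules, falls by 1.3 kcal/mol; both barriers are in electronic energy in the gas phase.

Next comes ωB97X-D/def2-SVP, with a barrier that comes to 12.5 kcal/mol above the separated molecules, in electronic energy at ωB97X-D/def2-SVP//B3LYP-D3(BJ)/def2-SVP in the gas phase. Its figure for the whole step is a -23.6 kcal/mol reaction energy between the separate, relaxed molecules of the two sides, in electronic energy at ωB97X-D/def2-SVP//B3LYP-D3(BJ)/def2-SVP in the gas phase. From B3LYP-D3(BJ)/def2-SVP to ωB97X-D/def2-SVP//B3LYP-D3(BJ)/def2-SVP the barrier, counted from the separated molecules, rises by 2.6 kcal/mol; both barriers are in electronic energy in the gas phase.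

Two single points remain. The first of them yields a barrier that comes to 13.5 kcal/mol above the separated molecules, in electronic energy at M06-2X/6-311+G(d,p)//B3LYP-D3(BJ)/def2-SVP in the gas phase. The whole step then comes with a -20.6 kcal/mol reaction energy between the separate, relaxed molecules of the two sides, in electronic energy at M06-2X/6-311+G(d,p)//B3LYP-D3(BJ)/def2-SVP in the gas phase. From B3LYP-D3(BJ)/def2-SVP to M06-2X/6-311+G(d,p)//B3LYP-D3(BJ)/def2-SVP the barrier, counted from the separated molecules, rises by 3.6 kcal/mol; both barriers are in electronic energy in the gas phase.

The last single point yields a barrier that comes to 16.4 kcal/mol above the separated molecules, in electronic energy at M06-2X/def2-TZVP//B3LYP-D3(BJ)/def2-SVP in the gas phase. Beside it stands a -17.2 kcal/mol reaction energy between the separate, relaxed molecules of the two sides, in electronic energy at M06-2X/def2-TZVP//B3LYP-D3(BJ)/def2-SVP in the gas phase. From B3LYP-D3(BJ)/def2-SVP to M06-2X/def2-TZVP//B3LYP-D3(BJ)/def2-SVP the barrier, counted from the separated molecules, rises by 6.5 kcal/mol; both barriers are in electronic energy in the gas phase.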